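You have two dienes on the board today: `C=C/C=C/C`, the methyl member, and `C=C/C=C/C(F)(F)F`, the trifluoromethyl member. Both meet the same partner, `O=C1C=CC(=O)C(Cl)=C1`, a six-membered ring with two carbonyl groups and a chlorine on one of its ring double bonds.

What happens when they meet? Read it from the reaction as drawn for the trifluoromethyl member: `FC(F)(F)/[CH:2]=[CH:8]/[CH:7]=[CH2:9].O=C1C=CC(=O)[CH:4]=[C:3]1Cl>>O=C1C=CC(=O)[C@H:4]2[CH2:9][CH:7]=[CH:8][C@H:2](C(F)(F)F)[C@@:3]12Cl`. You can see that two bonds form. C9-C4 joins the methylene end of the diene to the ring carbon that carries hydrogen, and C2-C3 joins the opposite diene end to the ring carbon that carries chlorine. Now follow the remaining bonds around the ring of reacting atoms. C9-C7 drops to a single bond, C8-C2 drops to a single bond, C4-C3 drops to a single bond, and C7-C8 rises to a double bond. In every member the reacting atoms form a ring of six atoms at the transition state: C2, C8, C7, C9, C4 and C3.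

What changes from member to member? One group, and it stands on C2, a reacting atom. The two members you started with carry a carbon there, in a methyl group and in a trifluoromethyl group. Two further members complete the series: `[CH2:9]=[CH:7]/[CH:8]=[CH:2]/Br`, the bromo member, and `[CH2:9]=[CH:7]/[CH:8]=[CH:2]/F`, the fluoro member. These two carry a halogen atom directly on C2. As drawn, then, you have two pairs, carbon on C2 and halogen on C2. The ring partner, the chlorine on C3 and the methylene end at C9 stay the same throughout.

Here are the questions for today. How high is the climb for each member? What else changes from member to member along with it? Does each of the two new bonds vary across the series, and how?

For the energies, take this convention: what follows is electronic energy at ωB97M-V/def2-TZVP on geometries from B3LYP-D3(BJ)/def2-SVP in the gas phase wherever nothing else is named, with each barrier counted from the separated molecules. The members are compared by their exo transition states, and the endo ones are left out. Now the climb itself.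

In rising order of the barrier in electronic energy above the separated molecules at ωB97M-V/def2-TZVP//B3LYP-D3(BJ)/def2-SVP in the gas phase: the methyl member, 15.1 kcal/mol; the bromo member, 17.4 kcal/mol, and the fluoro member, 17.5 kcal/mol, about the same; the trifluoromethyl member, 20.2 kcal/mol.

Where do the reactions end up, measured from the separated molecules? Put this order beside the one you have just heard.

In rising order of the reaction energy in electronic energy between the separate, relaxed molecules of the two sides at ωB97M-V/def2-TZVP//B3LYP-D3(BJ)/def2-SVP in the gas phase: the bromo member, -44.0 kcal/mol, and the fluoro member, -43.8 kcal/mol, and the methyl member, -43.0 kcal/mol, about the same; the trifluoromethyl member, -41.5 kcal/mol.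

From the energies you move to the structure at the saddle point. For that you need a second convention: bond orders are Wiberg bond orders in the IAO basis, at B3LYP-D3(BJ)/def2-SVP. Where on the path does that structure lie? The transition state is early in all four members.

How far have the new bonds come? Take the pair you began with: the two forming bonds have made 35% of their change in bond order on average at the transition state of the methyl member, and the two forming bonds have made 37% of their change in bond order on average at the transition state of the trifluoromethyl member. For the two members with a halogen on C2, the two forming bonds have made 36% of their change in bond order on average at the transition state of the fluoro member, and the two forming bonds have made 36% of their change in bond order on average at the transition state of the bromo member.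

Do the two new bonds share that progress evenly within one member? Ask it of the methyl member and the bromo member. C9-C4 is further along than C2-C3 at the transition state of the methyl member, and at the transition state of the bromo member, C9-C4 is further along than C2-C3. How evenly do the bonds change across all four? In rising order of the synchronicity at the transition state: the methyl member, 0.56; the bromo member, 0.62; the fluoro member, 0.76, and the trifluoromethyl member, 0.76, about the same.

Now put a ruler to each new bond in turn. Take C9-C4, at the methylene end. In rising order of the length of C9-C4 at the transition state: the methyl member, 1.98 Å, and the bromo member, 2.00 Å, about the same; the trifluoromethyl member, 2.07 Å, and the fluoro member, 2.09 Å, about the same.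

Does the C9-C4 distance at the transition state go along with the barrier here?

Among the four members, in every pair that differs in both, the lower barrier in electronic energy above the separated molecules at ωB97M-V/def2-TZVP//B3LYP-D3(BJ)/def2-SVP in the gas phase goes with the shorter C9-C4 distance at the transition state; in two further pairs the barrier differs though that distance does not.

Now take C2-C3, the new bond at the carbon that carries the varied group. In rising order of the length of C2-C3 at the transition state: the fluoro member, 2.41 Å, and the trifluoromethyl member, 2.44 Å, about the same; the bromo member, 2.58 Å; the methyl member, 2.68 Å.

And the C2-C3 distance at the transition state, does it go along with the barrier here?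

Among the four members, in every pair that differs in both, the lower barrier in electronic energy above the separated molecules at ωB97M-V/def2-TZVP//B3LYP-D3(BJ)/def2-SVP in the gas phase goes with the longer C2-C3 distance at the transition state; in one further pair the barrier differs though that distance does not.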